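The forecaster could see the drawn structures, the bonds that change, the level and the medium. It could see no number from the calculation: no energy, no length, no bond order. The step as drawn is `C[C:5](=[O:4])[N:3](c1ccncc1)[Si:7](C)(C)C>>C/[C:5]([O:4][Si:7](C)(C)C)=[N:3]\c1ccncc1`.

What does the drawing itself say? On the left Si7 is bonded to N3, which also carries a pyridine ring and is bonded to C5. C5 carries a methyl group and is doubly bonded to O4. On the right Si7 is bonded to O4, and C5 is doubly bonded to N3. Si7 keeps its three methyl groups through the step. So Si7-O4 forms and Si7-N3 breaks, N3-C5 rises to a double bond, and C5-O4 drops to a single bond. As drawn, from left to right, this step is a 1,3-shift of a silyl group from nitrogen to oxygen.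

What shape should the passage take? The forecaster pictured Si7 bonded to N3 and O4 at once, with the double bond sliding from O4 to N3. It reasoned that silicon would expand to a pentacoordinate geometry. The forecaster thought that the soft bonding at silicon would absorb the cost of the small ring. The forecaster expected the near symmetry of this silicon bridge to keep the transition state central.

How high should the barrier be? The forecaster judged such an intramolecular migration to be neither easy nor prohibitive.

How long should the two silicon bonds be? The forecaster expected both to be stretched at the transition state. It reasoned that the distance between N3 and O4 across the frame would force a nearly symmetric bridge. The forecaster judged that Si7-N3 would be slightly longer than Si7-O4.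

What does the step cost in the calculation? The level is ωB97M-V/def2-TZVP//B3LYP-D3(BJ)/def2-SVP in the gas phase and the energies are given in electronic energy with zero-point energy, unless something else is named; a barrier is counted from the minimum at the reactant end of the path. The computed path has a 15.0 kcal/mol barrier in electronic energy with zero-point energy above the minimum at the reactant end of the path at ωB97M-V/def2-TZVP//B3LYP-D3(BJ)/def2-SVP in the gas phase. The blind forecast of 26.0 kcal/mol for the barrier in electronic energy with zero-point energy above the minimum at the reactant end of the path at ωB97M-V/def2-TZVP//B3LYP-D3(BJ)/def2-SVP in the gas phase lies 11.0 kcal/mol over the calculated value. The path has a single stage. The step as a whole comes to a -1.0 kcal/mol reaction energy in electronic energy with zero-point energy between the minima at the two ends of the path at ωB97M-V/def2-TZVP//B3LYP-D3(BJ)/def2-SVP in the gas phase.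

How long are the silicon bonds? The nitrogen side shows Si7-N3 measuring 1.82 Å at the reactant end of the path and Si7-N3 measuring 2.07 Å at the transition state. On this bond, the forecast of 2.05 Å for Si7-N3 is 0.02 Å shorter than the calculated value and counts as a hit. The oxygen side shows Si7-O4 measuring 1.73 Å at the product end of the path and Si7-O4 measuring 2.02 Å at the transition state. The forecast of 2.00 Å for Si7-O4 is 0.02 Å shorter than the calculated value and counts as a hit.

What do the atoms carry? By bond order is meant the Wiberg bond order in the IAO basis, by charge the IAO charge, at B3LYP-D3(BJ)/def2-SVP. N3 has -0.45 e on N3 at the reactant end of the path and -0.36 e on N3 at the transition state. O4 has -0.49 e on O4 at the reactant end of the path and -0.51 e on O4 at the transition state. Si7 has 1.20 e on Si7 at the reactant end of the path and 1.20 e on Si7 at the transition state.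

Where on the path does the transition state stand? The silicon bonds show Si7-O4 with a bond order of 0.38 and Si7-N3 with a bond order of 0.44. The carbon frame shows N3-C5 with a bond order of 1.44 and C5-O4 with a bond order of 1.37. Si7-O4 has made 54% of its change in bond order, and Si7-N3 has made 42% of its change in bond order. On average the two forming and breaking bonds stand at 48% of their change in bond order. The optimised structure also has a synchronicity of 0.88 at the transition state. The blind forecast that the transition state would be central holds: the transition state is central.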